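`CC(=O)[CH:3]=[N+:9]=[N-:6].COC(OC)[C:5](C)=[CH2:2]`

How far does the barrier of this step differ from one level of theory to the next?

Start with the ring at the saddle point: it has five atoms, C3, N9, N6, C2 and C5, and here they are in the reaction as drawn: `CC(=O)[CH:3]=[N+:9]=[N-:6].COC(OC)[C:5](C)=[CH2:2]>>COC(OC)[C@@:5]1(C)[C@H:3](C(C)=O)[N:9]=[N:6][CH2:2]1`

C3 carries a hydrogen and the carbonyl group with its methyl. C5 carries a methyl group and the carbon with two methoxy groups, and C2 is the methylene end of the carbon-carbon double bond. Two bonds form, C3-C5 and N6-C2. C3-N9 drops to a single bond, and so does C5-C2.

The step drawn here, read from left to right, is a 1,3-dipolar cycloaddition of a diazo compound to an alkene.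

The saddle point and the minima on both sides were optimised at B3LYP-D3(BJ)/def2-SVP, and every other level here is a single point on those structures. The setting, unless another is named: electronic energy, B3LYP-D3(BJ)/def2-SVP, the gas phase, with a barrier measured from the separated molecules.

So there are two questions for each level. How high does the saddle point stand above the two separate molecules? And what energy lies between the two sides of the reaction?

Take the shifts in the barrier before the barriers, one change of name at a time. To begin with, going from B3LYP-D3(BJ)/def2-SVP to B3LYP/def2-SVP//B3LYP-D3(BJ)/def2-SVP, in electronic energy in the gas phase, raises the barrier, counted from the separated molecules, by 11.3 kcal/mol. Next the basis set alone changes: going from B3LYP-D3(BJ)/def2-SVP to B3LYP-D3(BJ)/6-31G(d)//B3LYP-D3(BJ)/def2-SVP, in electronic energy in the gas phase, lowers the barrier, counted from the separated molecules, by 1.6 kcal/mol. Then, on that same basis set, another functional enters: going from B3LYP-D3(BJ)/def2-SVP to M06-2X/6-31G(d)//B3LYP-D3(BJ)/def2-SVP, in electronic energy in the gas phase, raises the barrier, counted from the separated molecules, by 1.1 kcal/mol. The last level has a further functional, on the basis set of the geometry's own level: going from B3LYP-D3(BJ)/def2-SVP to ωB97X-D/def2-SVP//B3LYP-D3(BJ)/def2-SVP, in electronic energy in the gas phase, raises the barrier, counted from the separated molecules, by 3.1 kcal/mol.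

Now the barriers themselves, in the same order, opening with the level of the geometry. The calculation places the saddle point at a barrier of 15.7 kcal/mol above the separated molecules, in electronic energy at B3LYP-D3(BJ)/def2-SVP in the gas phase. Next in line stands a barrier of 27.0 kcal/mol above the separated molecules, in electronic energy at B3LYP/def2-SVP//B3LYP-D3(BJ)/def2-SVP in the gas phase. The change of basis set brings a barrier of 14.1 kcal/mol above the separated molecules, in electronic energy at B3LYP-D3(BJ)/6-31G(d)//B3LYP-D3(BJ)/def2-SVP in the gas phase. After it comes a barrier of 16.8 kcal/mol above the separated molecules, in electronic energy at M06-2X/6-31G(d)//B3LYP-D3(BJ)/def2-SVP in the gas phase. The list closes with a barrier of 18.8 kcal/mol above the separated molecules, in electronic energy at ωB97X-D/def2-SVP//B3LYP-D3(BJ)/def2-SVP in the gas phase.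

Now the second question, with the levels in the same order. For the pair of molecules and the ring product, the geometry's own level has a reaction energy that comes to -27.1 kcal/mol between the separate, relaxed molecules of the two sides, in electronic energy at B3LYP-D3(BJ)/def2-SVP in the gas phase. The next entry is a reaction energy that comes to -17.2 kcal/mol between the separate, relaxed molecules of the two sides, in electronic energy at B3LYP/def2-SVP//B3LYP-D3(BJ)/def2-SVP in the gas phase. With the other basis set there stands a reaction energy that comes to -29.6 kcal/mol between the separate, relaxed molecules of the two sides, in electronic energy at B3LYP-D3(BJ)/6-31G(d)//B3LYP-D3(BJ)/def2-SVP in the gas phase. Then comes a reaction energy that comes to -36.1 kcal/mol between the separate, relaxed molecules of the two sides, in electronic energy at M06-2X/6-31G(d)//B3LYP-D3(BJ)/def2-SVP in the gas phase. The last entry is a reaction energy that comes to -35.0 kcal/mol between the separate, relaxed molecules of the two sides, in electronic energy at ωB97X-D/def2-SVP//B3LYP-D3(BJ)/def2-SVP in the gas phase.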